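As drawn, the ketene `CC[C:3](C)=[C:1]=O` carries a methyl group and an ethyl group on its terminal carbon C3, and C3 is doubly bonded to C1, which bears the ketene oxygen. In `CO[C:3](C)=[C:1]=O` a methoxy group takes the place of the ethyl group on that same atom, and the methyl group stays. The partner in both reactions is the aldehyde `CCC[CH:9]=[O:6]`, with C9 as its carbonyl carbon and O6 as its carbonyl oxygen. The new bonds are C3-C9 and C1-O6, while C3-C1 drops to a single bond and C9-O6 drops to a single bond. The product `CCC[C@H]1OC(=O)[C@@]1(C)CC` is a four-membered lactone, and `CCC[C@H]1OC(=O)[C@@]1(C)OC` is its methoxy counterpart. The group that is changed stands directly on an atom that gains a bond.

The forecaster reasoned that a methoxy group would donate a lone pair into the ketene and stabilise the reactant, but was mistaken: compared with an alkyl group, an alkoxy group destabilises a ketene. It expected that supposed stabilisation to be lost as C3 turned tetrahedral, so that part of the donation would appear as extra barrier. It also expected an oxygen lone pair beside C3 to resist the electron density pushed there by the bonding of O6 to C1. The forecaster concluded that the ethyl member should have the lower barrier. It reasoned that donation into a ketene would be weaker than into a conjugated carbonyl, and it guessed that the gap would be moderate.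

Barriers are counted from the separated molecules; unless something else is named they are given in electronic energy, in the gas phase, at ωB97M-V/def2-TZVP//B3LYP-D3(BJ)/def2-SVP. On the ordering of the two members, the blind forecast that the ethyl member would have the lower barrier does not hold: the barrier in electronic energy above the separated molecules at ωB97M-V/def2-TZVP//B3LYP-D3(BJ)/def2-SVP in the gas phase for the methoxy member, 16.1 kcal/mol, is lower than that for the ethyl member, 26.2 kcal/mol. The blind forecast of 2.0 kcal/mol for the gap by which the ethyl member would lie below the other, both barriers taken in electronic energy above the separated molecules at ωB97M-V/def2-TZVP//B3LYP-D3(BJ)/def2-SVP in the gas phase, came out 12.1 kcal/mol too large. In the calculation, the barrier in electronic energy above the separated molecules at ωB97M-V/def2-TZVP//B3LYP-D3(BJ)/def2-SVP in the gas phase of the ethyl member lies 10.1 kcal/mol above that of the methoxy member.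

Bond orders are Wiberg bond orders in the IAO basis and charges are IAO charges, at B3LYP-D3(BJ)/def2-SVP. The group stands on C3. The bond to look at next is C3-C9. In the optimised structures, C3-C9 at the transition state of the ethyl member, 2.39 Å, is shorter than that bond at the transition state of the methoxy member, 2.44 Å. The other forming bond is C1-O6, which starts at the atom next to C3. For this bond, C1-O6 at the transition state of the methoxy member, 1.90 Å, is longer than that bond at the transition state of the ethyl member, 1.78 Å. The transition state is early in both members. Where the step ends, the reaction energy in electronic energy between the separate, relaxed molecules of the two sides at ωB97M-V/def2-TZVP//B3LYP-D3(BJ)/def2-SVP in the gas phase for the ethyl member, -35.6 kcal/mol, is higher than that for the methoxy member, -44.0 kcal/mol.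

The charges on the reacting atoms come next. On the atom that bears the changed group, the charge on C3 at the transition state of the methoxy member, 0.06 e, is more positive than that at the transition state of the ethyl member, -0.11 e. One atom along, the charge on C1 at the transition state of the methoxy member, 0.37 e, is more negative than that at the transition state of the ethyl member, 0.43 e. For the aldehyde's two atoms, the two members are about the same in the charge on C9 and the charge on O6, all at the transition state.

How does the charge at the transition state go with the barrier in this pair?

In this pair the lower barrier in electronic energy above the separated molecules at ωB97M-V/def2-TZVP//B3LYP-D3(BJ)/def2-SVP in the gas phase goes with the less positive charge on C1 at the transition state.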